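How high is the barrier for this ring closure? Notes to self, starting from the drawing:

`c1ccc(S(=O)(c2cc(c(c(OC[CH:4]=[CH2:8])[c:1]c2C)=O)O)=O)cc1>>O=S(c1c([c:1]2[C@@H:4](COc2c(c(c1)O)=O)[CH2:8])C)(=O)c1ccccc1`

This is a five-membered ring closure by an aryl radical onto an allyl group.

Read the reactant first. The drawn seven-membered ring bears a carbonyl oxygen, a hydroxyl group, a phenylsulfonyl group, a methyl group and an allyloxy group. C1 carries no hydrogen and holds the radical. It sits between the ring carbon with the methyl group and the ring carbon with the allyloxy oxygen. The phenylsulfonyl group stands on the ring carbon beyond the methyl-bearing one. C4 is the inner alkene carbon, with one hydrogen, and a methylene group joins it to the oxygen. C8 is the terminal methylene carbon.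

Now the bond changes. One bond forms, C4-C1, and none is drawn as breaking. C8-C4 falls to a single bond, and the product has the radical drawn on C8.

Two questions for the transition state. How long is the forming bond there? And does C8-C4 look like the double bond or the single bond?

The computation yields C4-C1 at 2.38 Å in the transition state, and the product has a C4-C1 separation of 1.54 Å at the path's product end. For the other bond it gives C8-C4 of length 1.32 Å at the reactant end, C8-C4 at 1.34 Å at the saddle and C8-C4 at 1.49 Å at the end of the path.

On to the energies: gas-phase free energy (Grimme's treatment of low modes, 298 K, 1 atm) is meant, measured from the minimum at the start of the path. The source of both energies and geometries is a neural network potential named OrbMol v2. For this ring closure the calculation returns a barrier that comes to 3.1 kcal/mol. And where does the step finish? The closed ring with its radical on C8 comes with a -27.4 kcal/mol reaction energy between the two end minima. The path started from one initial conformer. The potential approximates ωB97M-V/def2-TZVPD.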